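A: What the forecaster could see was the drawn reaction, `C[CH:4]1[C:6](C)([N:7]=O)[C:5]1(C)N>>C[CH:4]([N:7]=O)/[C:6](C)=[C:5](/C)N`, with the list of changing bonds, the level and the medium. What it could not see was any number of the calculation.

B: Read me the drawing.

A: The reactant has a three-membered ring of C4, C5 and C6. C4 bears a methyl group and a hydrogen. C5 bears a methyl group and an amino group. C6 bears a methyl group and the nitroso group, attached through N7.

B: And what changes?

A: C6-N7 breaks, C5-C4 breaks and C4-N7 forms. C6-C5 rises to a double bond. The ring is gone, and the nitroso group now stands on C4. C5 and C6 keep their methyl groups, and C5 keeps its amino group, which ends up on the double bond.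

B: How did the forecaster reason from there?

A: The forecaster reasoned that opening the ring and gaining the double bond should make the step strongly downhill. The forecaster concluded that the transition state should therefore be early and resemble the reactant.

B: What would that mean for the two carbon-nitrogen distances?

A: It expected C6-N7 to be only moderately stretched at the saddle point. It expected the new C4-N7 bond to be still long and weak.

B: And the height of the barrier?

A: The forecaster argued that the barrier should pay for a ring broken and a carbon-nitrogen bond lost before much new bonding compensates. It expected the amino group on C5 to ease that cost in part.

B: Then to the calculation. Start with the bond that leaves, C6-N7.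

A: In the calculation it appears as C6-N7 at 1.44 Å at the reactant end of the path and C6-N7 at 1.51 Å at the transition state. The forecast of 1.90 Å for C6-N7 came out 0.39 Å too long.

B: The bond that arrives?

A: Computed, it stands as C4-N7 at 1.51 Å at the product end of the path and C4-N7 at 2.03 Å at the transition state. The forecast of 2.20 Å for C4-N7 came out 0.17 Å too long.

B: And the ring bond that goes?

A: The optimised structures have C5-C4 at 1.50 Å at the reactant end of the path and C5-C4 at 2.35 Å at the transition state.

B: What other measure is there?

A: The bond orders are of Wiberg's kind, in the IAO basis and the charges are IAO charges, at B3LYP-D3(BJ)/def2-SVP.

B: What do these say of the three bonds?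

A: They stand as C4-N7 with a bond order of 0.47 at the transition state, C5-C4 with a bond order of 0.16 and C6-N7 with a bond order of 0.90. The bond order of C5-C4 at the transition state, 0.16, is smaller than that of C6-N7, 0.90.

B: The ring bond that ends up double?

A: That one stands as C6-C5 with a bond order of 1.03 at the transition state.

B: In shares of the whole change?

A: C5-C4 has made 84% of its change in bond order, C4-N7 has made 48% of its change in bond order and C6-N7 has made 17% of its change in bond order. The three forming and breaking bonds have made 50% of their change in bond order on average. On the placing of the saddle point, the blind forecast that the transition state would be early does not hold: the saddle point is central.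

B: And the sequence?

A: The path runs in one stage. Along the path C5-C4 changes before C4-N7, and along the path C6-N7 lags behind C5-C4.

B: What of the charges on the two atoms that meet?

A: For the receiving carbon the computed values are C4 with a charge of -0.13 e at the reactant end of the path and C4 with a charge of -0.23 e at the transition state. The nitroso nitrogen has N7 with a charge of 0.06 e at the reactant end of the path and N7 with a charge of -0.08 e at the transition state.

B: Now the energies.

A: What follows is electronic energy at ωB97M-V/def2-TZVP on geometries from B3LYP-D3(BJ)/def2-SVP in the gas phase wherever nothing else is named, with each barrier counted from the minimum at the reactant end of the path. The step itself comes with a reaction energy in electronic energy between the minima at the two ends of the path at ωB97M-V/def2-TZVP//B3LYP-D3(BJ)/def2-SVP in the gas phase that comes to -6.9 kcal/mol.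

B: How high is the climb?

A: With the saddle point and the minima on both sides kept as optimised at B3LYP-D3(BJ)/def2-SVP, the barrier in electronic energy above the minimum at the reactant end of the path in the gas phase comes to 37.0 kcal/mol at B3LYP-D3(BJ)/def2-SVP, 45.8 kcal/mol at M06-2X/def2-TZVP and 45.0 kcal/mol at ωB97M-V/def2-TZVP. The blind forecast of 34.0 kcal/mol for the barrier in electronic energy above the minimum at the reactant end of the path at ωB97M-V/def2-TZVP//B3LYP-D3(BJ)/def2-SVP in the gas phase came out 11.0 kcal/mol too low.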